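`CS[C:4](=[S:9])[O:2][CH2:5][CH2:1]CC#N>>CS[C:4]([SH:9])=[O:2].N#CC[CH:1]=[CH2:5]`

`CS[C:4](=[S:9])[O:2][CH2:5][CH2:1]OC(C)C>>CS[C:4]([SH:9])=[O:2].CC(C)O[CH:1]=[CH2:5]`

One class holds both reactions shown: taken from left to right as drawn, either one is a Chugaev elimination.

The single change between the two structures is the group on C1: a cyanomethyl group in the cyanomethyl member, an isopropoxy group in the isopropoxy member. On the left-hand side of each reaction stands one molecule, in which C1 carries H1 and is joined to C5, C5 is bound to O2, and O2 to C4, which has a double bond to S9 and also bears a methylsulfanyl group. On the right-hand side stand two molecules. One, identical for both members, holds C4, O2, S9 and H1; the other holds C1, C5 and the changed group. In both reactions the H1-S9 bond forms, while H1-C1 and C5-O2 break. C1-C5 rises to a double bond, O2-C4 rises to a double bond, and C4-S9 drops to a single bond. The changed group stands directly on C1, an atom whose bonds change, on both sides: on the left-hand side on the carbon bearing H1, on the right-hand side on a carbon of the new double bond. The cyanomethyl group is attached through its methylene carbon, the isopropoxy group through its oxygen; the cyano group and the two methyl groups lie further off.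

The same structures, those optimised in the gas phase, are used in both media; one definition serves both members: right-hand side less left-hand side, taken between the separate, relaxed molecules of the two sides; lower means further towards the negative; at 1.0 kcal/mol or less apart, two reaction energies are too close to call; the four reaction energies are electronic energies, computed at B3LYP-D3(BJ)/def2-SVP.

Taken in the gas phase, the reaction energy is 16.0 kcal/mol in the cyanomethyl member's case and 8.0 kcal/mol in the isopropoxy member's; the difference comes to 8.0 kcal/mol, and the lower value belongs to the isopropoxy member.

In a conductor-like polarizable continuum model of acetonitrile the reaction energy of the cyanomethyl member is 15.6 kcal/mol and that of the isopropoxy member 7.8 kcal/mol; the difference comes to 7.8 kcal/mol, and the lower value belongs to the isopropoxy member.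

The difference, the isopropoxy member's reaction energy less the cyanomethyl member's, is itself a reaction energy: that of a formal exchange, the isopropoxy member's reaction run forwards and the cyanomethyl member's run backwards.

On going from the gas phase to the conductor-like model of acetonitrile the reaction energy of the cyanomethyl member shifts by -0.4 kcal/mol, the one of the isopropoxy member by -0.2 kcal/mol: the difference goes from -8.0 kcal/mol to -7.8 kcal/mol, a change of 0.2 kcal/mol.

The count for this class covers 75 pairs built from 92 reactions: the median shift of a reaction energy is 0.9 kcal/mol in size, the median change of a difference 0.5 kcal/mol; eight in ten differences change by 1.0 kcal/mol or less; ranking is possible in the gas phase for 61 pairs: in the conductor-like model of acetonitrile the ranking comes out the same in 57, opposite in none, too close to call in 4; this pair is part of that count.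

For one more pair from the class, estimate the difference in the conductor-like model of acetonitrile by the one in the gas phase; eight times out of ten the two lie within 1.0 kcal/mol; the lower member stays the lower in 57 of 61 pairs that can be ranked; the 0.5 kcal/mol of a difference compares with 0.9 kcal/mol for a reaction energy on its own: larger, though not double; the counts compare one setting with the other and give no verdict on the continuum model.

In this pair the difference changes by 0.2 kcal/mol, within the rule's 1.0 kcal/mol; in the gas phase as in the conductor-like model of acetonitrile, the lower reaction energy belongs to the isopropoxy member.

How often such an estimate holds was counted on some computed cases of the class; for further cases it may hold less often.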